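Start with what is drawn. The reactant `C1[C@H]2[CH2:7][C@H:6]2[C:8]12C[CH2:3]2` has a four-membered ring fused to a three-membered ring, and a second three-membered ring hangs spiro on C8. C8 is a quaternary carbon, bonded to C6 at the ring fusion and to C3, a methylene carbon of the spiro ring that carries H3. C6 sits next to C7, the methylene tip of the fused three-membered ring, and C7 carries H7. The products are `C(C1[CH:7]=[CH:6]1)[C:8]1=[CH:3]C1` and `[H][H]`. To get there, C8-C6 breaks, which opens the four-membered ring. C3-H3 breaks and C7-H7 breaks, and the new bond H3-H7 forms. In the drawn product C3-C8 rises to a double bond and C7-C6 rises to a double bond, so each three-membered ring ends up with an alkene inside it. The six reacting atoms H7, C7, C6, C8, C3 and H3 make up the ring of the transition state.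

What would one guess from the drawings alone? The forecaster reasoned that two three-membered rings with a double bond each would be costly to make. It reasoned that trading two carbon-hydrogen bonds for one bond between the hydrogens would add to the cost. The transition state should therefore lie late and look like the products. The forecaster judged that loss of hydrogen from two carbons that are not neighbours, with a skeletal bond to be cut as well, should carry a barrier above that of simpler eliminations. On the sequence, the forecaster expected C8-C6 to lengthen at the outset and to leave C8 radical-like. That should weaken C3-H3, so that C3-H3 would stretch before H3-H7 is made. With the ring opening and the hydrogen loss set apart like this, the forecaster expected two distinguishable stages through a single transition state.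

Now the calculated path, from the reactant end onward. Two conventions come in here: what follows is electronic energy at B3LYP-D3(BJ)/def2-SVP in the gas phase wherever nothing else is named, with each barrier counted from the minimum at the reactant end of the path, and by bond order is meant the Wiberg bond order in the IAO basis, by charge the IAO charge. The thing to look at near the start is how the two hydrogens stand to each other and how long the ring bond is: at 2% of the stretch of the path in which the bonds change the electronic energy at B3LYP-D3(BJ)/def2-SVP in the gas phase is 52.0 kcal/mol above the minimum at the reactant end of the path, with H3-H7 at 1.80 Å (bond order 0.01), C3-H3 at 1.10 Å (0.93), C8-C6 at 2.04 Å (0.84), C7-H7 at 1.10 Å (0.93).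

From there, watch the two carbon-hydrogen bonds side by side. The calculation finds that along the path C3-H3 and C7-H7 change together. On the order of C3-H3 and the new bond between the hydrogens: the blind forecast that C3-H3 would change before H3-H7 along the path stays open: the calculation does not settle it. On the shape of the path: the forecast that the path would run in two stages does not hold: the path runs in one stage.

Where does the top lie? The calculation says that the transition state comes at 57% of the stretch of the path in which the bonds change. On its position: the blind forecast that the transition state would be late holds: judged by how far the bond changes have come, the transition state is late.

How high is the top? The calculation gives a barrier of 119.3 kcal/mol in electronic energy above the minimum at the reactant end of the path at B3LYP-D3(BJ)/def2-SVP in the gas phase. A single-point energy on the same geometry gives a barrier of 127.9 kcal/mol in electronic energy above the minimum at the reactant end of the path at ωB97M-V/def2-TZVP//B3LYP-D3(BJ)/def2-SVP in the gas phase. On the height: the blind forecast of 75.0 kcal/mol for the barrier in electronic energy above the minimum at the reactant end of the path at B3LYP-D3(BJ)/def2-SVP in the gas phase came out 44.3 kcal/mol too low.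

What remains is the product end, where the question is whether the hydrogen molecule has left the two carbons and how the energy stands there: at 98% of the stretch of the path in which the bonds change the electronic energy at B3LYP-D3(BJ)/def2-SVP in the gas phase is 104.6 kcal/mol above the minimum at the reactant end of the path, with H3-H7 at 0.78 Å (bond order 0.92), C3-H3 at 2.01 Å (0.05), C8-C6 at 2.39 Å (0.07), C7-H7 at 2.08 Å (0.04).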